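Exam question: in the step `C[C@]1(S(C)(=O)=O)C[C@H:9]2[CH:3]=[N:1][C@@H:4]1[N:5]=[N:6]2>>C[C@]1(S(C)(=O)=O)C[CH:9]=[CH:3][N:1]=[CH:4]1.[N:6]#[N:5]`, which bonds change, and how high is the barrier?

C4 carries one hydrogen and stands next to a quaternary ring carbon that bears a methyl group and a methylsulfonyl group. C9 also carries one hydrogen, and its neighbour is a methylene group that links it to the same quaternary carbon. C9 and C4 are the bridgeheads of a bicyclic skeleton with three two-atom bridges: the methylene carbon with the quaternary carbon, C3 with N1 joined by a double bond, and N6 with N5, also joined by a double bond. N6 is bonded to C9 and N5 to C4, so the nitrogen bridge is held by two single bonds.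

The product side shows a free nitrogen molecule, so C9-N6 and N5-C4 must break, and N6-N5 rises to a triple bond. Those two breaks take one bond from each bridgehead. C9 makes this good with its neighbour: C9-C3 rises to a double bond. C4 does the same with its neighbour: C4-N1 rises to a double bond. N1 and C3 now each have a double bond to another atom, so N1-C3 drops to a single bond. Two bonds break, none forms, and no hydrogen moves.

The product keeps a six-membered ring of five carbons and one nitrogen. The methylene group and the quaternary carbon with its methyl and methylsulfonyl groups pass through unchanged. The reactant has three stereocentres, C9, C4 and the quaternary carbon; the product keeps the quaternary carbon alone. What remains is the height of the barrier.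

No structure was relaxed in a solvent: each number there rests on single points at the gas-phase geometries and is set against the gas phase; energies are electronic, at B3LYP-D3(BJ)/def2-SVP, the barrier counted from the minimum at the reactant end of the path; 0.5 kcal/mol or less counts as about the same. The calculation finds for this loss of nitrogen a barrier of 6.0 kcal/mol in the gas phase. With the conductor-like model, acetonitrile raises the barrier by 1.8 kcal/mol; toluene raises it by 1.0 kcal/mol. With SMD, acetonitrile raises the barrier by 2.4 kcal/mol; toluene raises it by 1.1 kcal/mol. Between the conductor-like model and SMD the barrier differs most for acetonitrile: by 0.6 kcal/mol, SMD's being the higher. Charges are IAO charges.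

The labelled atoms are the bridgeheads C9 and C4, the bridge nitrogens N5 and N6, and C3 and N1 of the carbon-nitrogen bridge; at them C9-N6 and N5-C4 break, C9-C3 and C4-N1 rise to double bonds, N6-N5 rises to a triple bond and N1-C3 drops to a single bond. Signs aside, the labelled atoms bear about as much charge at the transition state as at the reactant end of the path. Of every 100 steps computed alike whose labelled atoms bear about as much charge, signs aside, at the transition state, acetonitrile in the conductor-like model lowers the barrier in 51, leaves it about the same in 33 and raises it in 16: this step is one of the 16 with the higher barrier; in SMD acetonitrile raises this step's barrier.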